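A dimethylamino group and a hydroxy group share one ring carbon, and a carbonyl group stands on the other ring carbon, next to the ring oxygen, in the step `C[N:5](C)[C:8]1(O)N=N[C:7](=O)[O:4]1>>C[N:5](C)[C:7](=O)/N=N\[C:8](O)=[O:4]`. What changes in this step is this: a carbon-nitrogen bond forms, a carbon-nitrogen bond breaks, a carbon-oxygen bond breaks and a carbon-oxygen single bond becomes a double bond; the class of this step holds steps that start from one molecule, taken from two public data sets and computed anew, that share one pattern of such changes with it. For the class it counts which bonds change and which of them share an atom, nothing else in the molecule; no member has more than 10 non-hydrogen atoms. The reactant is a five-membered ring of C8, O4, C7 and two nitrogens joined to each other by a double bond. C8 bears four single bonds: to O4, to one ring nitrogen, to the hydroxy oxygen and to N5, the nitrogen of the dimethylamino group, which carries two methyl groups and no hydrogen. C7 bears a double bond to its carbonyl oxygen and single bonds to O4 and to the other ring nitrogen. On one side of the ring C8 and C7 are linked through O4 alone, on the other through the two nitrogens. N5 stands outside the ring, and in the reactant it has no bond to C7. From this drawing, N5-C8 breaks and N5-C7 forms. C7-O4 breaks and the ring opens, and C8-O4 rises to a double bond. New in the open-chain product are C7 as a carbonyl carbon bearing the dimethylamino group and C8 as a carboxylic acid carbon, with O4 as its carbonyl oxygen and the hydroxy group beside it. At the saddle point the reacting atoms N5, C7, O4 and C8 form a ring of four atoms. The two barriers told here count from the minimum at the reactant end of the path; in this class one molecule passes through the saddle point; all at B3LYP-D3(BJ)/def2-SVP in the gas phase, the geometries and harmonic frequencies too. A barrier with zero-point energy is the electronic barrier plus the change in the energy that vibrations retain at absolute zero. A correction of -1.5 kcal/mol leads from this step's barrier of 41.6 kcal/mol in electronic energy to 40.1 kcal/mol with zero-point energy. 123 steps of the class are counted: their median correction is -1.9 kcal/mol, and four of five run from -2.9 kcal/mol to -1.2 kcal/mol; this step's correction lies inside that range. The rule to carry over: electronic barrier less 1.9 kcal/mol gives the barrier with zero-point energy, within 1.0 kcal/mol for at least four in five counted steps. Here: 39.7 kcal/mol with the median correction, 40.1 kcal/mol by the calculation: 0.4 kcal/mol apart, inside the margin.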